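At the reactant end of the path, every bond stands as drawn in `C[SiH2:3][CH2:4]/[CH:6]=[CH:7]/c1ccccc1Cl`. Si3 carries a methyl group and two hydrogens, and its fourth bond goes to the methylene carbon C4. C4 is joined to C6, C6 is joined by a double bond to C7, and C7 bears a benzene ring with a chlorine atom on the ring carbon next to the point of attachment.

The whole change as drawn is `C[SiH2:3][CH2:4]/[CH:6]=[CH:7]/c1ccccc1Cl>>C[SiH2:3][C@@H:7](c1ccccc1Cl)[CH:6]=[CH2:4]`. As drawn, from left to right, this step is a 1,3-silyl shift of an allylsilane. On the right of the arrow, Si3 is bonded to C7, C7 also carries the ring, one hydrogen and C6, and C4 has become a terminal methylene end. Two bonds at silicon are at stake: Si3-C7 forms and Si3-C4 breaks. In the same step, as drawn, C4-C6 rises to a double bond and C6-C7 drops to a single bond. The methyl group, the two hydrogens on Si3 and the chlorinated ring are drawn alike on both sides.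

Energies and bond orders enter from here on, and each comes with a convention. For the energies, unless something else is named, an energy here is an electronic energy at B3LYP-D3(BJ)/def2-SVP in the gas phase, and a barrier is counted from the minimum at the reactant end of the path. For the bonds, by bond order is meant the Wiberg bond order in the IAO basis.

Along the path, the atom to watch is Si3, with its two partners C7 and C4. In the calculation, 25% into the stretch of the path in which the bonds change, the electronic energy at B3LYP-D3(BJ)/def2-SVP in the gas phase stands at 37.3 kcal/mol above the minimum at the reactant end of the path; Si3-C7 is 2.59 Å long (bond order 0.06), Si3-C4 is 2.15 Å long (0.58).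

Where does the transition state lie? The transition state lies at 53% of the stretch of the path in which the bonds change.

How far have the two bonds at silicon changed at that saddle point? The two forming and breaking bonds have made 51% of their change in bond order at the transition state, on average: by that measure (under 40% early, over 60% late) it is central; where it lies on the way, in per cent of the stretch, is another measure.

Which of the two has changed further there? At the transition state, Si3-C7 is less advanced than Si3-C4.

How high is the saddle point? The computed path has a barrier of 47.6 kcal/mol in electronic energy above the minimum at the reactant end of the path at B3LYP-D3(BJ)/def2-SVP in the gas phase. Beside it stands a barrier of 47.9 kcal/mol in electronic energy above the minimum at the reactant end of the path at ωB97M-V/def2-TZVP//B3LYP-D3(BJ)/def2-SVP in the gas phase.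

Do the bonds at silicon change together or one after the other? Along the path Si3-C4 changes before Si3-C7. Each of the two also has its own mark on the stretch: Si3-C4 is half changed at 34% of the stretch of the path in which the bonds change, and Si3-C7 is half changed at 69% of that stretch.

Once more the eye goes to Si3-C7 and Si3-C4: on the computed path, 100% into the stretch of the path in which the bonds change, the electronic energy at B3LYP-D3(BJ)/def2-SVP in the gas phase stands at 24.0 kcal/mol above the minimum at the reactant end of the path; Si3-C7 is 1.98 Å long (bond order 0.74), Si3-C4 is 2.92 Å long (0.03).

At 100% of that stretch the path is not yet at its end: the energy there lies 18.6 kcal/mol above the minimum at the product end of the path. The calculation finds a reaction energy in electronic energy between the minima at the two ends of the path at B3LYP-D3(BJ)/def2-SVP in the gas phase that comes to 5.4 kcal/mol.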